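At the reactant end of the path, before any bond has started to change, the step can be read from its drawing: `CC(C)(C)c1cccc([CH:6]=[O+:9][BH3-:5])c1>>CC(C)(C)c1cccc([CH2:6][O:9][BH2:5])c1`.

The step drawn here, read from left to right, is a hydride shift from boron to carbon in the Lewis adduct of a borane and a carbonyl compound.

What is the molecule at this end? It is `[BH3-:5][O+:9]=[CH:6]c1cccc(C(C)(C)C)c1`, one species that holds the boron and the carbonyl group in the same structure. The oxygen O9 has two neighbours: it is joined to the carbon C6 by a double bond and to the boron B5 by a single bond. O9 bears a formal plus charge and B5 a formal minus charge. The drawing has no other formal charge.

Which groups stand on the reacting atoms? C6 carries one hydrogen of its own and a benzene ring. B5 carries three hydrogens, and one of these is H5, the atom that moves. Besides those three, the boron's one neighbour is O9.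

What lies next to them? The benzene ring has a tert-butyl group as its second substituent. One ring carbon lies between the ring carbon that bears C6 and the ring carbon that bears the tert-butyl group. That group is bonded to none of the reacting atoms.

Which bonds change in the drawing? H5 starts on B5 and ends on C6, two atoms that are both joined to O9. The H5-C6 bond forms and the B5-H5 bond breaks. C6-O9 drops to a single bond. B5-O9 is drawn as a single bond on both sides of the arrow.

What stands at the other end? The product is `[BH2:5][O:9][CH2:6]c1cccc(C(C)(C)C)c1`. C6 now carries two hydrogens, the former H5 and its original one, along with the benzene ring and O9. O9 is joined by single bonds to C6 and B5, and it still has the same two neighbours. B5 carries two hydrogens and O9. The product is drawn with no formal charges, and the tert-butyl group and the benzene ring come through as they were.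

Where between these two structures does the saddle point lie, and where does that place this step among others of its class?

A bond's progress is the share made of its change in Wiberg bond order from end to end of the path; the energies, electronic, in the gas phase, at B3LYP-D3(BJ)/def2-SVP, count from the minimum at the reactant end of the path.

16.1 kcal/mol up to the saddle point, -29.7 kcal/mol from end to end of the path.

At the saddle point H5-C6 measures 1.97 Å (bond order 0.10) and B5-H5 measures 1.26 Å (bond order 0.81).

The 85 steps of its class, computed alike, have a median of 10% for how far the two forming and breaking bonds have come at the saddle point, and eight of ten lie between 4% and 14%; here it is 14% on the mean: this step lies at the upper edge of that span, within a point of its end.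

Cut in two at their median reaction energy, -37.5 kcal/mol, these steps part so: the more downhill half has its saddle points at a median of 12%, the other half at 10%: 2 points apart, the more downhill half the further along, but step by step the tie is weak (a correlation of -0.16 between reaction energy and progress; short of -0.50): in this class the two halves do not part clearly; this step is of the less downhill half.

Taken class by class, 116 classes computed alike: the classes' saddle points lie at a median of 27% in the third with the most downhill median reaction energies (-107.7 kcal/mol to -31.9 kcal/mol), 40% in the middle third, 51% in the third at the uphill end (-6.0 kcal/mol to +37.8 kcal/mol); this step's class, at -37.5 kcal/mol, belongs to the first third; for related steps textbooks know this direction, the more downhill the earlier the saddle point, as the Hammond postulate; inside this step's own class, as said, the halves do not show it.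

Within 6 points of the median of this step's class: there lie eight of ten or more of its steps, and so much a next step of the class has to allow for.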